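What could the forecaster see, and what not? It could see the drawn reaction, `n1c(Nc2ccc[c:8]([Cl:6])n2)cc(Nc2ccc(cc2)Cl)nc1.c1cn[n-:3]c1>>[c:8]1(cccc(Nc2cc(ncn2)Nc2ccc(cc2)Cl)n1)-[n:3]1cccn1.[Cl-:6]`. It could see the two bonds that change as well: C8-N3 forms and C8-Cl6 breaks. In the substrate three aromatic rings are joined through two amine nitrogens, and C8 bears Cl6 beside a ring nitrogen. The pyrazolide carries its negative charge on N3 as drawn. Every energy and every length lay hidden from the forecaster. The drawing shows an attack by an anion on an aromatic carbon that carries a halogen.

What has to be known about the ring? The forecaster reasoned that the ring nitrogen next to C8 could carry the negative charge. It reasoned that the amino donor would push electron density back into the ring. The forecaster pictured one concerted displacement with no stable addition intermediate.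

And what does the gas phase change? The forecaster reasoned that in the gas phase the pyrazolide would bind tightly to the acidic amine hydrogens, and it expected the anion to give up much of that binding to reach C8. That loss should raise the barrier. Charge spread over the ring and the departing chlorine should offset part of the cost. The forecaster concluded with one figure for the barrier. It expected the forming C8-N3 bond to be substantially formed at the transition state and to stay longer than a normal single bond. It expected C8-Cl6 to be stretched beyond its length in the reactant.

How high is the climb, then? The energies and coordinates come from OrbMol v2, a neural network potential. The measure is gas-phase electronic energy, from the complex of both partners. The calculation arrives at a barrier of 10.7 kcal/mol. The blind guess of 22.0 kcal/mol for the barrier lies 11.3 kcal/mol over the calculated value. And what of the energy of the whole step? This step carries a reaction energy that comes to -30.3 kcal/mol between the minima at either end, where the products lie together as one complex. Only one starting arrangement and conformer of the partners was followed.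

How far have the two bonds changed at the saddle point? GFN2-xTB provided both the charges and the Wiberg bond orders. The optimised structure shows C8-N3 with a bond order of 0.40 in the transition structure and C8-Cl6 with a bond order of 0.90.

What do the lengths add? The new bond has two values to compare: C8-N3 measuring 1.42 Å at the end of the path and C8-N3 measuring 1.96 Å in the transition state. The guess of 1.86 Å for C8-N3 is 0.10 Å shorter than the calculated value. For the bond to chlorine, the two values are C8-Cl6 measuring 1.75 Å at the reactant end of the path and C8-Cl6 measuring 1.79 Å in the transition structure. The guess of 2.12 Å for C8-Cl6 is 0.33 Å longer than the calculated value. The potential mimics ωB97M-V with def2-TZVPD. A correction fitted to DFT on like steps lowered the energy of the saddle point by three tenths of a kcal/mol.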